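`Cn1c[n:4][cH:6]c1`

A: The bonds change inside a ring of three atoms at the saddle point: N4, C6 and H6. N4 and C6 are neighbours in the five-membered ring of `Cn1c[n:4][cH:6]c1`, and H6 sits on C6.

B: And where does H6 end up?

A: On N4. C6-H6 breaks and N4-H6 forms, both in the same step. The whole change reads `Cn1c[n:4][cH:6]c1>>Cn1c[c-:6][nH:4][cH+]1`. The methyl group on the other nitrogen stays where it is.

B: The product `Cn1c[c-:6][nH:4][cH+]1` is drawn with a negative formal charge on C6, which has given up its hydrogen, and a positive one on the carbon between the two nitrogens. The reactant carries no formal charges at all. What I want next is the height of the barrier. At which level were the structures found?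

A: The saddle point and the minima on both sides were optimised at B3LYP-D3(BJ)/def2-SVP in the gas phase. The other levels are single points on those structures. For the convention, barriers are counted from the minimum at the reactant end of the path; unless something else is named they are given in electronic energy, in the gas phase, at B3LYP-D3(BJ)/def2-SVP.

B: Good. How high is the climb at the geometry's own level?

A: For this hydrogen shift the calculation gives a barrier in electronic energy above the minimum at the reactant end of the path at B3LYP-D3(BJ)/def2-SVP in the gas phase that comes to 87.6 kcal/mol.

B: What does the number become when the dispersion term is left out?

A: There the calculation gives a barrier in electronic energy above the minimum at the reactant end of the path at B3LYP/def2-SVP//B3LYP-D3(BJ)/def2-SVP in the gas phase that comes to 87.7 kcal/mol.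

B: And at the third level, with another functional and another basis set?

A: That single point yields a barrier in electronic energy above the minimum at the reactant end of the path at M06-2X/def2-TZVP//B3LYP-D3(BJ)/def2-SVP in the gas phase that comes to 87.0 kcal/mol.

B: Then the reaction energies, in the same order of levels. How does the product minimum stand against the reactant minimum?

A: At the geometry's own level the calculation finds a reaction energy of 46.1 kcal/mol in electronic energy between the minima at the two ends of the path at B3LYP-D3(BJ)/def2-SVP in the gas phase. The next level in the order gives a reaction energy of 46.2 kcal/mol in electronic energy between the minima at the two ends of the path at B3LYP/def2-SVP//B3LYP-D3(BJ)/def2-SVP in the gas phase. The third gives a reaction energy of 45.4 kcal/mol in electronic energy between the minima at the two ends of the path at M06-2X/def2-TZVP//B3LYP-D3(BJ)/def2-SVP in the gas phase.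

B: Back to the barrier, then. How far does it move against the geometry's own level, taking the two other levels in turn?

A: According to the calculation, in electronic energy in the gas phase, the change from B3LYP-D3(BJ)/def2-SVP to B3LYP/def2-SVP//B3LYP-D3(BJ)/def2-SVP moves the barrier, counted from the minimum at the reactant end of the path, by 0.1 kcal/mol, which counts as about the same. For the third level, in electronic energy in the gas phase, the change from B3LYP-D3(BJ)/def2-SVP to M06-2X/def2-TZVP//B3LYP-D3(BJ)/def2-SVP moves the barrier, counted from the minimum at the reactant end of the path, by 0.5 kcal/mol, which counts as about the same.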